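How do these two molecules join up, bond by bond?

Good question, and it pays to take it slowly, starting at the reactant end of the path, where we have the structures to read. Here is the reaction as drawn: `CC/[CH:8]=[N+:9](/C)[O-:2].CC[C:3](C)=[CH2:1]>>CC[C@@H:8]1[N:9](C)[O:2][CH2:1][C@@:3]1(C)CC`.

As drawn, from left to right, this step is a 1,3-dipolar cycloaddition of a nitrone to an alkene.

Take the left side one molecule at a time. In `CC/[CH:8]=[N+:9](/C)[O-:2]`, C8 carries an ethyl group and one hydrogen and is joined by a double bond to N9. N9 has a methyl group and a formal positive charge, and it is also bonded to O2, which has a formal negative charge. The three atoms C8, N9 and O2 make a chain, and its two outer atoms are the ones that react. In `CC[C:3](C)=[CH2:1]`, C1 is a methylene end joined by a double bond to C3, and C3 carries a methyl group and an ethyl group.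

Now read the right side, `CC[C@@H:8]1[N:9](C)[O:2][CH2:1][C@@:3]1(C)CC`. C8 is bonded to C3, and O2 is bonded to C1. Two bonds form, C8-C3 and O2-C1, and a five-membered ring closes through C8, N9, O2, C1 and C3. C8-N9 drops to a single bond, and C3-C1 drops to a single bond. In the product as drawn, N9 and O2 carry no formal charge. C8 keeps its ethyl group, C3 keeps its methyl and ethyl groups, and N9 keeps its methyl group.

The calculation follows the exo transition state, in which the reacting atoms form a ring of five atoms.

To walk along the path we need a common language. The setting, unless another is named: electronic energy, B3LYP-D3(BJ)/def2-SVP, the gas phase, with a barrier measured from the complex of the two partners. The bond orders are of Wiberg's kind, in the IAO basis and the charges are IAO charges.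

Take the atom pairs C8, C3 and O2, C1. Once 27% of the stretch of the path in which the bonds change lies behind, the electronic energy at B3LYP-D3(BJ)/def2-SVP in the gas phase has come to 15.9 kcal/mol above the complex of the two partners; C8-C3 measures 2.47 Å (bond order 0.15), O2-C1 measures 2.31 Å (0.16).

Where does the transition state for C8-C3 and O2-C1 lie? The transition state lies at 50% of the stretch of the path in which the bonds change. Judged by how far the bond changes have come at the transition state, 41% on average (under 40% early, over 60% late), the transition state is central; the per cent of the stretch says where it lies on the way, which is another measure.

How high is the barrier to forming C8-C3 and O2-C1? The calculation finds a barrier that comes to 20.9 kcal/mol in electronic energy above the complex of the two partners at B3LYP-D3(BJ)/def2-SVP in the gas phase. Beside it stands a barrier that comes to 25.2 kcal/mol in electronic energy above the complex of the two partners at ωB97M-V/def2-TZVP//B3LYP-D3(BJ)/def2-SVP in the gas phase.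

And do C8-C3 and O2-C1 change together or one after the other? Along the path C8-C3 and O2-C1 change together. At the transition state, C8-C3 and O2-C1 are about equally far along. C8-C3 has made half of its change by 55% of the stretch of the path in which the bonds change, and O2-C1 has made half of its change by 57% of that stretch. The path has a single stage.

Now return to C8-C3 and O2-C1. Once 76% of the stretch of the path in which the bonds change lies behind, the electronic energy at B3LYP-D3(BJ)/def2-SVP in the gas phase has come to 10.1 kcal/mol above the complex of the two partners; C8-C3 measures 1.88 Å (bond order 0.76), O2-C1 measures 1.79 Å (0.73).

The point at 76% of that stretch is not the path's end: its energy stands 29.1 kcal/mol above the minimum at the product end of the path. For the whole step, the calculation gives a -19.0 kcal/mol reaction energy in electronic energy between the minima at the two ends of the path at B3LYP-D3(BJ)/def2-SVP in the gas phase.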